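Start with what is drawn. In `N[CH:8]([CH:1]=O)[CH2:2]O` the central carbon C8 carries an amino group, the aldehyde carbon C1 and the carbon C2. C2 holds a hydroxyl group and the hydrogen H2 that matters here. C1 is the carbon of a formyl group, bonded to its oxygen, its own hydrogen and C8.

The products are `N/[CH:8]=[CH:2]\O` and `O=[CH2:1]`. Reading one side against the other tells which bonds have to change. C8-C1 breaks, which frees the formyl carbon from the chain. C2-H2 breaks, and C1-H2 forms, so the hydrogen ends up on the departing formyl carbon and turns it into the small aldehyde product. C8-C2 rises to a double bond, with the amino group on one end and the hydroxyl group on the other. The whole change is `N[CH:8]([CH:1]=O)[CH2:2]O>>N/[CH:8]=[CH:2]\O.O=[CH2:1]`.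

The atoms involved are C1, C8, C2 and H2. At the saddle point the reacting atoms form a ring of four atoms, with the hydrogen passing from C2 to C1 across C8.

How high is the climb for such a transfer, and what does it cost to split the molecule into two fragments? A word on conventions comes before any energy: what follows is electronic energy at B3LYP-D3(BJ)/def2-SVP in the gas phase wherever nothing else is named, with each barrier counted from the minimum at the reactant end of the path.

The optimised structures of the saddle point and the minima on both sides come from that level, and there the step has a 68.1 kcal/mol barrier in electronic energy above the minimum at the reactant end of the path at B3LYP-D3(BJ)/def2-SVP in the gas phase. For the fragmentation itself the calculation finds a reaction energy in electronic energy between the minima at the two ends of the path at B3LYP-D3(BJ)/def2-SVP in the gas phase that comes to 20.1 kcal/mol.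

What do the other levels say when they are applied as single points to these structures? Take the one with the same basis set to begin with. It gives a 68.1 kcal/mol barrier in electronic energy above the minimum at the reactant end of the path at B3LYP/def2-SVP//B3LYP-D3(BJ)/def2-SVP in the gas phase. As for the shift, set against B3LYP-D3(BJ)/def2-SVP, B3LYP/def2-SVP//B3LYP-D3(BJ)/def2-SVP moves the barrier, counted from the minimum at the reactant end of the path, by 0.0 kcal/mol, which counts as about the same, both in electronic energy in the gas phase. The split into two fragments shows a reaction energy in electronic energy between the minima at the two ends of the path at B3LYP/def2-SVP//B3LYP-D3(BJ)/def2-SVP in the gas phase that comes to 19.3 kcal/mol.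

Next come the two levels with the other basis set. One of them yields a 72.0 kcal/mol barrier in electronic energy above the minimum at the reactant end of the path at M06-2X/def2-TZVP//B3LYP-D3(BJ)/def2-SVP in the gas phase, and set against B3LYP-D3(BJ)/def2-SVP, M06-2X/def2-TZVP//B3LYP-D3(BJ)/def2-SVP raises the barrier, counted from the minimum at the reactant end of the path, by 4.0 kcal/mol, both in electronic energy in the gas phase. Here the step has a reaction energy in electronic energy between the minima at the two ends of the path at M06-2X/def2-TZVP//B3LYP-D3(BJ)/def2-SVP in the gas phase that comes to 21.9 kcal/mol.

The remaining level returns a 72.2 kcal/mol barrier in electronic energy above the minimum at the reactant end of the path at ωB97M-V/def2-TZVP//B3LYP-D3(BJ)/def2-SVP in the gas phase. Its energy for the fragmentation is a reaction energy in electronic energy between the minima at the two ends of the path at ωB97M-V/def2-TZVP//B3LYP-D3(BJ)/def2-SVP in the gas phase that comes to 22.8 kcal/mol. For the barrier, set against B3LYP-D3(BJ)/def2-SVP, ωB97M-V/def2-TZVP//B3LYP-D3(BJ)/def2-SVP raises the barrier, counted from the minimum at the reactant end of the path, by 4.1 kcal/mol, both in electronic energy in the gas phase.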